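The reactant `C[C:4]1=[CH:9][CH:7]2[C:5](C)=NN12` is drawn as two four-membered rings that share the edge between a ring nitrogen and C7. In one ring C5 carries a methyl group and a double bond to nitrogen, and it is joined to C7. In the other ring C4 carries a methyl group, is bonded to the shared nitrogen and is drawn with a double bond to C9, which in turn is bonded to C7. The product `C[C:5]1=NN2[CH:7]3[CH:9]1[C:4]32C` keeps both methyl groups and the double bond from C5 to nitrogen. With labels, the whole change is `C[C:5]1=NN2[C:4](C)=[CH:9][CH:7]21>>C[C:5]1=NN2[C:4]3(C)[CH:9]1[CH:7]23`. Two bonds form and one breaks. C7-C4 forms and closes a three-membered carbon ring. C5-C9 forms and gives a five-membered ring that holds both nitrogen atoms. C7-C5 breaks, and C4-C9 drops to a single bond. The four carbon atoms C4, C9, C5 and C7 make up the ring of reacting atoms.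

From the structures alone, the forecaster reasoned that the motion would begin with the stretching of C7-C5, which it mistook for the weakest bond of the molecule, though the bond from C7 to the shared nitrogen is weaker. The forecaster pictured C5 as then lying near C9, so that C5-C9 would close ahead of C7-C4. The closure of the three-membered carbon ring was expected to come afterwards and to complete late on the path. On this reasoning the saddle point should lie late, and the path should run in two stages through a single saddle. For the cost, the forecaster argued that the opening of a ring bond with some stabilisation of the resulting centres should be partly repaid as the small ring opens.

Two conventions come ahead of the computed path: by bond order is meant the Wiberg bond order in the IAO basis, by charge the IAO charge, and energies are given in electronic energy at B3LYP-D3(BJ)/def2-SVP in the gas phase, unless something else is named, and a barrier is counted from the minimum at the reactant end of the path. The place to look on the way up is the region of the summit, where all three bonds can be compared: at 51% of the stretch of the path in which the bonds change the electronic energy at B3LYP-D3(BJ)/def2-SVP in the gas phase is 84.0 kcal/mol above the minimum at the reactant end of the path, with C7-C4 at 1.65 Å (bond order 0.50), C5-C9 at 1.78 Å (0.57), C7-C5 at 1.51 Å (0.90). The top of the path itself is a barrier in electronic energy above the minimum at the reactant end of the path at B3LYP-D3(BJ)/def2-SVP in the gas phase that comes to 84.2 kcal/mol. On the same geometries, the second method yields a barrier in electronic energy above the minimum at the reactant end of the path at ωB97M-V/def2-TZVP//B3LYP-D3(BJ)/def2-SVP in the gas phase that comes to 77.5 kcal/mol. On the height, the blind forecast of 30.0 kcal/mol for the barrier in electronic energy above the minimum at the reactant end of the path at B3LYP-D3(BJ)/def2-SVP in the gas phase lies 54.2 kcal/mol under the calculated value. Where does this summit lie on the path? The transition state lies at 54% of the stretch of the path in which the bonds change. As to its position, the blind forecast that the transition state would be late does not hold: judged by how far the bond changes have come, the transition state is central.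

Do the bonds change one after the other? For the bond that breaks and the bond of the new three-membered ring, along the path C7-C4 changes before C7-C5. The other new bond stands in the same relation to it: along the path C7-C5 lags behind C5-C9. The forecast that the motion would begin with the stretching of C7-C5 therefore does not hold. Between the two forming bonds, the blind forecast that C5-C9 would change before C7-C4 along the path stays open: the calculation does not settle it. The forecast that the path would run in two stages does not hold: the path has a single stage.

What remains is the product end of the stretch, where the question is what is left of the old contact between C7 and C5 and how the two new bonds stand: at 99% of the stretch of the path in which the bonds change the electronic energy at B3LYP-D3(BJ)/def2-SVP in the gas phase is 51.4 kcal/mol above the minimum at the reactant end of the path, with C7-C4 at 1.47 Å (bond order 0.87), C5-C9 at 1.49 Å (1.00), C7-C5 at 2.03 Å (0.11).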